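`FC(F)(F)[C:4]#[N+:7][O-:2].C[C:5](C)=[CH2:1]`

Picture a forecaster who sees only the two drawn molecules and nothing else. Its first thought concerned the substituents. The forecaster reasoned that the trifluoromethyl group on C4 should pull down the accepting orbital of the molecule that carries it. It thought that the two methyl groups on C5 should push up the donating orbital of the alkene. Both effects, the forecaster argued, should make the barrier a moderately low one for a step of this kind. Against that, the forecaster thought that the two methyl groups would hamper the approach of C4 to C5. It expected that the loss of freedom on tying two molecules into one ring would also enter the free-energy barrier.

What about the geometry? The forecaster pictured C4-C5 as forming at a long separation, and it expected O2-C1 to be the shorter of the two contacts at the saddle point. The forecaster reasoned that both distances would still lie well away from their final values, and it thought that both molecules would be only partly bent out of their resting shapes. The transition state should therefore come early.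

Now let us go through the structures ourselves, and then you will see what the calculation has to say. To fix the names: partner A is `[O-:2][N+:7]#[C:4]C(F)(F)F`, which bears O2, C4 and N7, and partner B is `[CH2:1]=[C:5](C)C`, which bears C1 and C5. The whole change is `FC(F)(F)[C:4]#[N+:7][O-:2].C[C:5](C)=[CH2:1]>>C[C:5]1(C)[C:4](C(F)(F)F)=[N:7][O:2][CH2:1]1`. You can read the outcome off the drawing: C4-C5 forms, O2-C1 forms, and the product is a ring of five atoms that holds C1, O2, N7, C4 and C5. The drawn triple bond C4-N7 drops to a double bond, and the drawn double bond C5-C1 drops to a single bond. The trifluoromethyl group stays on C4, and the two methyl groups stay on C5.

How far apart are the ends at the saddle point? Take the carbon-carbon contact to begin with. The optimised structure has C4-C5 at 2.26 Å at the transition state, and the forecast of 2.35 Å for C4-C5 was 0.09 Å too long, which counts as a hit. In the finished ring the same pair of atoms shows C4-C5 at 1.52 Å at the product end of the path. Now look at the oxygen end. There the saddle point shows O2-C1 at 2.35 Å at the transition state. The forecast of 2.15 Å for O2-C1 was 0.20 Å too short. The guess that O2-C1 would be the shorter of the two contacts at the saddle point did not hold. The finished ring has O2-C1 at 1.44 Å at the product end of the path.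

Lengths are one measure, and bond orders are another. A word on definitions: the charges are IAO charges and the bond orders are of Wiberg's kind, in the IAO basis, at B3LYP-D3(BJ)/def2-SVP. By that measure, C4-C5 has covered 29% of the way to its product bond order at the transition state, and O2-C1 has covered 24% of the way to its product bond order. For the pair as a whole, the two forming bonds have made 27% of their change in bond order on average. On the place of the saddle point along the path, the blind forecast that the transition state would be early holds: the saddle point is early.

Does any charge pass between the two molecules on the way? In the calculation, partner A has taken up 0.10 e of charge at the transition state, and partner B has given up 0.10 e of charge at the transition state.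

How high is the climb? You need the convention before the number: unless something else is named, an energy here is a free energy (harmonic, 1 atm) at M06-2X/def2-TZVP on geometries from B3LYP-D3(BJ)/def2-SVP in the gas phase, and a barrier is counted from the complex of the two partners. Computed in this way, the step has a 23.2 kcal/mol barrier in free energy (harmonic, 1 atm) above the complex of the two partners at M06-2X/def2-TZVP//B3LYP-D3(BJ)/def2-SVP in the gas phase. As for the height, the blind forecast of 17.0 kcal/mol for the barrier in free energy (harmonic, 1 atm) above the complex of the two partners at M06-2X/def2-TZVP//B3LYP-D3(BJ)/def2-SVP in the gas phase was 6.2 kcal/mol too low.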